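Several numbers get quoted for the barrier of one step, so which one is the barrier?

Let us begin with the drawing and leave the numbers aside for a moment. Take the step as drawn: `FC(F)[C:9]#[N+:3][CH2-:4].c1coc([C:1]#[N:8])n1>>FC(F)[C:9]1=[N:3][CH2:4][N:8]=[C:1]1c1ncco1`. On the left, C9 carries a difluoromethyl group and is triply bonded to N3. N3 has a formal positive charge and is bonded to C4, a methylene end with a formal negative charge. In the partner, C1 sits directly on the oxazole ring and is triply bonded to N8. Two bonds form, C9-C1 and C4-N8, and a ring closes through C9, N3, C4, N8 and C1. C1-N8 and C9-N3 are each drawn triple on the left and double on the right.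

The step drawn here, read from left to right, is a 1,3-dipolar cycloaddition of a nitrile ylide to a cyano group.

Three questions are open now. How high is the saddle point on the way to that ring? Does the height stay put when the method for the energy changes? And where does the step end?

Any height needs a convention, so let us fix ours: energies are given in electronic energy at ωB97M-V/def2-TZVP//B3LYP-D3(BJ)/def2-SVP in the gas phase and a barrier is counted from the complex of the two partners, unless something else is named. On that footing, the step has a barrier of 10.3 kcal/mol above the complex of the two partners, in electronic energy at ωB97M-V/def2-TZVP//B3LYP-D3(BJ)/def2-SVP in the gas phase.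

Now for the numbers you have seen beside it. Keep the structures fixed and change the method for the energy, and one set of structures, the saddle point and the minima on both sides as optimised at B3LYP-D3(BJ)/def2-SVP, gives a barrier in electronic energy above the complex of the two partners in the gas phase of 9.0 kcal/mol at B3LYP-D3(BJ)/def2-SVP, 7.3 kcal/mol at PBE0-D3(BJ)/def2-SVP, 10.2 kcal/mol at ωB97X-D/def2-SVP and 10.3 kcal/mol at ωB97M-V/def2-TZVP. Take each against the level of the geometries. To begin with, in electronic energy in the gas phase, the change from B3LYP-D3(BJ)/def2-SVP to PBE0-D3(BJ)/def2-SVP//B3LYP-D3(BJ)/def2-SVP lowers the barrier, counted from the complex of the two partners, by 1.7 kcal/mol. Next, in electronic energy in the gas phase, the change from B3LYP-D3(BJ)/def2-SVP to ωB97X-D/def2-SVP//B3LYP-D3(BJ)/def2-SVP raises the barrier, counted from the complex of the two partners, by 1.2 kcal/mol. Each of these numbers belongs to one and the same saddle point, and what differs is the level named beside it.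

That leaves the end of the path, the ring `FC(F)C1=NCN=C1c1ncco1`. The step shows a reaction energy of -58.9 kcal/mol between the minima at the two ends of the path, in electronic energy at B3LYP-D3(BJ)/def2-SVP in the gas phase. It has a reaction energy of -63.3 kcal/mol between the minima at the two ends of the path, in electronic energy at ωB97M-V/def2-TZVP//B3LYP-D3(BJ)/def2-SVP in the gas phase.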